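`C=CC[N+:7](=[CH2:6])[O-:4].C/[CH:8]=[CH:3]/C(F)(F)F`

Notes to self, nitrone plus trifluoromethyl alkene. Bonds that change in this step: C6-C8 forms and O4-C3 forms. Nothing on the list breaks outright. As drawn, C6-N7 drops to a single bond, and C8-C3 drops to a single bond as well.

The whole step is `C=CC[N+:7](=[CH2:6])[O-:4].C/[CH:8]=[CH:3]/C(F)(F)F>>C=CC[N:7]1[CH2:6][C@H:8](C)[C@@H:3](C(F)(F)F)[O:4]1`. The three-atom partner is `C=CC[N+:7](=[CH2:6])[O-:4]`: C6 is its methylene end, N7 carries the allyl group and the formal positive charge, O4 carries the formal negative charge. The other partner is `C/[CH:8]=[CH:3]/C(F)(F)F`, with the methyl group on C8 and the trifluoromethyl group on C3. So carbon joins carbon at the methyl-bearing end, and oxygen joins the carbon that holds the trifluoromethyl group. The product `C=CCN1C[C@H](C)[C@@H](C(F)(F)F)O1` has a five-membered ring with nitrogen and oxygen side by side; the allyl double bond is left as it was.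

At the saddle point the reacting atoms C6, N7, O4, C3 and C8 form a ring of five atoms, and the approach is endo. Endo and exo go by the alkene's methyl group here, and not by its trifluoromethyl group. All stationary points were optimised at B3LYP-D3(BJ)/def2-SVP; every other level is a single point on those structures.

Questions for these notes: how high is the climb, and how does that figure differ from one level to another?

Convention before any energy: unless something else is named, an energy here is an electronic energy at B3LYP-D3(BJ)/def2-SVP in the gas phase, and a barrier is counted from the separated molecules. At the geometry's own level the calculation finds a 6.2 kcal/mol barrier in electronic energy above the separated molecules at B3LYP-D3(BJ)/def2-SVP in the gas phase. The same treatment yields a reaction energy of -32.9 kcal/mol in electronic energy between the separate, relaxed molecules of the two sides at B3LYP-D3(BJ)/def2-SVP in the gas phase.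

Next level by name. The single points come out with a 12.1 kcal/mol barrier in electronic energy above the separated molecules at ωB97M-V/def2-TZVP//B3LYP-D3(BJ)/def2-SVP in the gas phase. Against the starting level, in electronic energy in the gas phase, the change from B3LYP-D3(BJ)/def2-SVP to ωB97M-V/def2-TZVP//B3LYP-D3(BJ)/def2-SVP raises the barrier, counted from the separated molecules, by 5.9 kcal/mol. For the two sides of the step I have a reaction energy of -35.5 kcal/mol in electronic energy between the separate, relaxed molecules of the two sides at ωB97M-V/def2-TZVP//B3LYP-D3(BJ)/def2-SVP in the gas phase.

Third level, same procedure. Here the step has a 13.9 kcal/mol barrier in electronic energy above the separated molecules at ωB97X-D/def2-TZVP//B3LYP-D3(BJ)/def2-SVP in the gas phase. It comes with a reaction energy of -32.3 kcal/mol in electronic energy between the separate, relaxed molecules of the two sides at ωB97X-D/def2-TZVP//B3LYP-D3(BJ)/def2-SVP in the gas phase. For the comparison with the geometry's own level, in electronic energy in the gas phase, the change from B3LYP-D3(BJ)/def2-SVP to ωB97X-D/def2-TZVP//B3LYP-D3(BJ)/def2-SVP raises the barrier, counted from the separated molecules, by 7.7 kcal/mol.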